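`C[C:6]1=[CH:1][CH2:4][S:3](=O)(=O)[CH2:10][CH:2]=[C:8]1CC#N>>C/[C:6]([CH:1]=[CH2:4])=[C:8](\CC#N)[CH:2]=[CH2:10].O=[S:3]=O`

`C[C:6]1=[CH:1][CH2:4][S:3](=O)(=O)[CH2:10][CH:2]=[C:8]1C(F)F>>C/[C:6]([CH:1]=[CH2:4])=[C:8](\C(F)F)[CH:2]=[CH2:10].O=[S:3]=O`

The pair shown is made of two reactions of a single class: from left to right as drawn, a cheletropic loss of sulfur dioxide from a 2,7-dihydrothiepine 1,1-dioxide to a hexa-1,3,5-triene whose middle double bond is cis along the chain each time.

The cyanomethyl member and the difluoromethyl member start from the same seven-membered ring, with one sulfur in it that carries two oxygens, and both end with that sulfur out of the carbon skeleton. On the left-hand side of each member stands one molecule, the ring. On the right-hand side of each stand two molecules: an open carbon chain and free sulfur dioxide, which holds S3. The bond changes are common to both members. C4-S3 breaks and C10-S3 breaks. C4-C1 rises to a double bond, C6-C8 rises to a double bond and C2-C10 rises to a double bond. C1-C6 drops to a single bond and C8-C2 drops to a single bond. The one group that is changed is the cyanomethyl group in the cyanomethyl member and the difluoromethyl group in the difluoromethyl member. On each side it sits on C8, an atom whose bonds to C6 and C2 both change. On the left-hand side, C2 and C10 stand between C8 and S3 along the ring. On the right-hand side, C8 is bonded to C6 and C2 in the open chain.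

The four reaction energies are electronic energies, computed at B3LYP-D3(BJ)/def2-SVP; lower means further towards the negative; at 1.0 kcal/mol or less apart, two reaction energies are too close to call; the four numbers rest on the structures optimised in the gas phase; right-hand side less left-hand side, taken between the separate, relaxed molecules of the two sides: that is either member's reaction energy.

The reaction energies in the gas phase are 15.6 kcal/mol (the cyanomethyl member) and 18.0 kcal/mol (the difluoromethyl member): a difference of 2.4 kcal/mol, and the cyanomethyl member lies lower.

Taken in a conductor-like polarizable continuum model of toluene, the reaction energy is 17.3 kcal/mol in the cyanomethyl member's case and 19.6 kcal/mol in the difluoromethyl member's, so that the cyanomethyl member lies 2.3 kcal/mol lower.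

The difference, the difluoromethyl member's reaction energy less the cyanomethyl member's, is what a formal exchange would cost or give: the difluoromethyl member's reaction forwards together with the cyanomethyl member's backwards.

Putting the conductor-like model of toluene in place of the gas phase shifts the cyanomethyl member's reaction energy by +1.7 kcal/mol and the difluoromethyl member's by +1.6 kcal/mol; with its sign, the difference is +2.4 kcal/mol before and +2.3 kcal/mol after the change, 0.1 kcal/mol apart.

The count for this class covers 128 pairs built from 92 reactions: the median sizes are 1.6 kcal/mol for the shift of a reaction energy and 0.2 kcal/mol for the change of a difference; in eight pairs out of ten the change stays at 0.4 kcal/mol or less; a lower member can be named in the gas phase in 82 pairs: in the conductor-like model of toluene the same member is lower in 75, the other in none, and the call is too close in 7; this pair is part of that count.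

Looking ahead to the next pair of this class, no correction is applied: the difference in the gas phase is taken over in the conductor-like model of toluene, and eight times out of ten that misses by 0.4 kcal/mol or less; in 75 of the 82 ranked pairs the lower member stays the same; the 0.2 kcal/mol of a difference compares with 1.6 kcal/mol for a reaction energy on its own: at least double; what is measured is the change of medium, not the error of the continuum model.

For this pair the rule is off by 0.1 kcal/mol, a miss within the 0.4 kcal/mol that covers eight pairs in ten; in the gas phase as in the conductor-like model of toluene, the lower reaction energy belongs to the cyanomethyl member.

How often such an estimate holds was counted on some computed cases of the class; for further cases it may hold less often.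

B3LYP-D3(BJ)/def2-SVP puts the gas-phase reaction energies too low: on the same geometries ωB97M-V/def2-TZVP gives +24.1 kcal/mol for the cyanomethyl member and +26.3 kcal/mol for the difluoromethyl member.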